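What do the drawn structures show? In `N[c:6]1[cH:7][cH:5][n:3]([CH3:2])[cH:4]1` a methyl group, C2, sits on the ring nitrogen N3, and N3 is flanked by the ring carbons C4 and C5. In the product `N[C:6]1=[CH:7][C@H:5]([CH3:2])[N:3]=[CH:4]1` the methyl carbon sits on C5. Between the two pictures C2-N3 breaks and C2-C5 forms, and at the saddle point C2, N3 and C5 make up a ring of three atoms.

What is changed between the two members? Only the group on C6. In the amino member it is an amino group, in the hydrogen member `[cH:6]1[cH:7][cH:5][n:3]([CH3:2])[cH:4]1` a hydrogen. C6 gains or loses no bond to the methyl group. It is bonded to C7 and to C4, the ring neighbours of C5 and N3, so the varied group stands two bonds from each atom of the shift.

What would one expect from that position? The forecaster reasoned that a group on C6 could speak to the reacting atoms only through conjugation. It thought that the ring at the saddle point would have taken on the bonding of the product, so that whatever stabilises the product should also help the saddle point. The forecaster mistakenly pictured the amino lone pair in the product as spreading over C6 and C4 to the imine nitrogen, which the hydrogen member could not offer; in fact the lone pair spreads over C6 to C7 and is only cross-conjugated with the imine. In the reactant the amino group was expected to win comparatively little. The forecaster concluded that the amino member should have the barrier that lies below the other, by a moderate margin.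

How are the energies counted? For this text, what follows is electronic energy at ωB97X-D3/def2-TZVP in the gas phase wherever nothing else is named, with each barrier counted from the reactant as the data set optimised it. The energies at ωB97X-D3/def2-TZVP are those of the data set of Grambow, Pattanaik and Green; the set checked for each saddle point that the motion of the imaginary mode fits the bonds that change and reports no path followed down from any of them; bond orders, charges and any energy named at B3LYP-D3(BJ)/def2-SVP are ours, on the data set's geometries.

What does the change do to the barrier? The calculation gives that the barrier in electronic energy at ωB97X-D3/def2-TZVP in the gas phase (above the reactant as the data set optimised it) of the amino member lies 5.7 kcal/mol below that of the hydrogen member. On which member lies below: the blind forecast that the amino member would have the lower barrier holds: the barrier in electronic energy at ωB97X-D3/def2-TZVP in the gas phase (above the reactant as the data set optimised it) for the hydrogen member, 64.6 kcal/mol, is higher than that for the amino member, 58.9 kcal/mol. On the size of the gap: the blind forecast of 3.0 kcal/mol for the gap by which the amino member would lie below the other, both barriers taken in electronic energy at ωB97X-D3/def2-TZVP in the gas phase (above the reactant as the data set optimised it), came out 2.7 kcal/mol too small.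

Where does each step come out in energy? By the calculation, the reaction energy in electronic energy at ωB97X-D3/def2-TZVP in the gas phase (between the two sides as the data set optimised them) for the hydrogen member, 10.8 kcal/mol, is higher than that for the amino member, 5.6 kcal/mol.

What does the three-membered ring look like at the two saddle points? For what follows, bond orders are Wiberg bond orders in the IAO basis, at B3LYP-D3(BJ)/def2-SVP on the data set's geometries. On the bond that forms and the bond that breaks, the two members are about the same in the C2-C5 distance, the C2-N3 distance, the share of its change in bond order that C2-C5 has made and the share of its change in bond order that C2-N3 has made, all at the transition state. On the position of the saddle point between the two sides, the transition state is central in both members.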